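The forecaster could see the two drawn structures and the bonds that change, and it could see no number from the calculation. What it worked from was this reaction: `C/[N+:2]([CH2-:3])=[CH:7]/[C:9](C)=O.CN(C)C(=O)[C:4]#[CH:6]>>CN(C)C(=O)[C:4]1=[CH:6][CH2:3][N:2](C)[C@@H:7]1[C:9](C)=O`. As drawn, from left to right, this step is a 1,3-dipolar cycloaddition of an azomethine ylide to an alkyne. Partner A is `[CH2-:3]/[N+:2](C)=[CH:7]\[C:9](C)=O`, which bears N2, C3, C7 and C9, and partner B is `[CH:6]#[C:4]C(=O)N(C)C`, which bears C4 and C6.

Partner A carries a methyl group on N2. N2 is joined to the methylene end C3, which bears the formal negative charge as drawn, and N2 is doubly bonded to C7. C7 bears one hydrogen and the acetyl group, whose carbonyl carbon is C9. Partner B is a terminal alkyne: C6 bears the hydrogen, and C4 bears the carbonyl of the dimethylamide group. Two bonds form, C7-C4 and C3-C6. The product as drawn holds a five-membered ring with one nitrogen, and the acetyl group sits on a ring carbon next to that nitrogen. The triple bond between C4 and C6 is drawn as a double bond on the product side, with the amide group still on C4, and the double bond between N2 and C7 becomes a single bond.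

From these structures the forecaster reasoned that partner A should be the nucleophilic partner. It reasoned that C3 would be the most nucleophilic atom of that partner. The forecaster argued that the acetyl group on C7 should pull charge away from that end. It thought the amide group should polarise the triple bond and make C6 the electrophilic site. C4 would then carry the developing negative charge in conjugation with the amide. The forecaster concluded that the attack of C3 on C6 should lead the way. It expected the C3-C6 contact to be short but unformed at the transition state, and it expected C7-C4 to be distinctly longer. The forecaster judged the ylide to be a high-energy dipole and the two new bonds to be strong. It inferred that the step should be strongly exothermic and that the transition state should be early, with both forming bonds still long. The forecaster thought the acetyl group would stabilise the ylide somewhat. It thought the amide would be a weaker activator than an ester as well. It concluded that the barrier should not be minimal.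

The optimised transition state has a single imaginary frequency of 335i cm-1, and the path has a single stage. At the methylene end the partners stand at a C3-C6 distance of 2.21 Å at the transition state. The forecast of 2.22 Å for C3-C6 turned out 0.01 Å too long, which counts as a hit. On the acetyl side the computed geometry shows a C7-C4 distance of 2.64 Å. The forecast of 2.60 Å for C7-C4 turned out 0.04 Å too short, which counts as a hit. The ring itself has a C7-C4 distance of 1.52 Å at the product end of the path and a C3-C6 distance of 1.50 Å.

For the next numbers, bond orders are Wiberg bond orders in the IAO basis and charges are IAO charges, at B3LYP-D3(BJ)/def2-SVP. The saddle point has C3-C6 with a bond order of 0.32 at the transition state and C7-C4 with a bond order of 0.14. C3-C6 has made 30% of its change in bond order, and C7-C4 has made 14% of its change in bond order. On average the two forming bonds stand at 22% of their change in bond order. The blind forecast that the transition state would be early holds: this is an early transition state.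

Now the pair of new bonds side by side. C3-C6 is further along than C7-C4 at the transition state, and the pair shows a synchronicity of 0.63 at the transition state. Along the path C3-C6 changes before C7-C4. Of the stretching of the two forming bonds in the imaginary mode, C3-C6 makes up 83%. Inside partner A the calculation has C3-N2 with a bond order of 1.37 at the transition state and C7-C9 with a bond order of 1.16, and in partner B it has C4-C6 with a bond order of 2.53.

Charge moves between the two molecules on the way up. Partner A has given up 0.16 e of charge at the transition state, and partner B has taken up 0.16 e of charge at the transition state. The frontier orbitals of the separate partners come next. The filled side shows the HOMO of partner A at -5.2 eV at B3LYP-D3(BJ)/def2-SVP and the HOMO of partner B at -6.8 eV at B3LYP-D3(BJ)/def2-SVP. The empty side shows the LUMO of partner A at -1.3 eV at B3LYP-D3(BJ)/def2-SVP and the LUMO of partner B at -0.9 eV at B3LYP-D3(BJ)/def2-SVP. The gap from the HOMO of partner A to the LUMO of partner B at B3LYP-D3(BJ)/def2-SVP, 4.3 eV, is smaller than the gap from the HOMO of partner B to the LUMO of partner A at B3LYP-D3(BJ)/def2-SVP, 5.6 eV.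

What remains is the energy. Unless something else is named, barriers are counted from the complex of the two partners and given in free energy (harmonic, 1 atm), in the gas phase, at ωB97M-V/def2-TZVP//B3LYP-D3(BJ)/def2-SVP. Getting the two partners into their transition-state shapes has a price. The electronic distortion energy of partner A at B3LYP-D3(BJ)/def2-SVP in the gas phase, 8.0 kcal/mol, is larger than that of partner B, 6.8 kcal/mol. Between the distorted pair stands an electronic interaction energy of -20.6 kcal/mol between the two distorted partners at the transition state at B3LYP-D3(BJ)/def2-SVP in the gas phase. The whole step comes with a reaction energy of -57.3 kcal/mol between the minima at the two ends of the path, in free energy (harmonic, 1 atm) at ωB97M-V/def2-TZVP//B3LYP-D3(BJ)/def2-SVP in the gas phase. The climb itself is a barrier that comes to 10.1 kcal/mol above the complex of the two partners, in free energy (harmonic, 1 atm) at ωB97M-V/def2-TZVP//B3LYP-D3(BJ)/def2-SVP in the gas phase. The blind forecast of 14.0 kcal/mol for the barrier in free energy (harmonic, 1 atm) above the complex of the two partners at ωB97M-V/def2-TZVP//B3LYP-D3(BJ)/def2-SVP in the gas phase turned out 3.9 kcal/mol too high.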